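`COC[C:4](C)=[O+:2][BH-:1](C)C`

Two bonds are at stake here, H1-C4 to be made and B1-H1 to be broken, and you can read both off the reaction as drawn: `COC[C:4](C)=[O+:2][BH-:1](C)C>>COC[C@H:4](C)[O:2][B:1](C)C`. As drawn, from left to right, this step is a hydride shift from boron to carbon in the Lewis adduct of a borane and a carbonyl compound.

What do you have on the left? Start at boron. B1 is joined to four partners: two methyl groups, the hydrogen H1 and the oxygen O2. It bears the formal negative charge. O2 bears the formal positive charge, and it stands between B1 and C4, with a single bond to B1 and a double bond to C4.

And what sits at C4? Besides O2 you find two carbon groups: a methyl group and a methylene group, and that methylene group carries a methoxy group. None of the atoms of the methoxy group has a label, and none of its bonds is among those that change. The same goes for the two methyl groups on B1.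

Where does H1 stand relative to its new partner? The chain runs B1, O2, C4, so H1 is on one end of that chain on the left of the arrow and on the other end on the right.

Which other bonds change? C4-O2 drops to a single bond. B1-O2 is drawn single on both sides of the arrow.

What is new on the right? C4 now bears four different partners: the former H1, O2, the methyl group and the methylene group with its methoxy group, and it is drawn with one definite configuration. B1 now holds three partners, its two methyl groups and O2. O2 links C4 and B1 by single bonds, and the product is a neutral molecule.

Both barriers count from the reactant at its lowest located minimum, at B3LYP-D3(BJ)/def2-SVP in the gas phase, with geometries and harmonic frequencies of that level; in this class one molecule passes through the saddle point. Zero-point energy is what a molecule's vibrations keep at absolute zero; a barrier takes in its change from starting point to saddle point. The barrier goes from 13.3 kcal/mol in electronic energy to 12.6 kcal/mol with zero-point energy: by -0.7 kcal/mol. Four in five of 177 counted reactions of the class show a correction from -1.2 kcal/mol to -0.7 kcal/mol, median -0.9 kcal/mol. A margin of 0.3 kcal/mol around the electronic barrier less 0.9 kcal/mol took in at least four in five of these reactions: keep it for a further reaction. 13.3 kcal/mol less 0.9 kcal/mol leaves 12.4 kcal/mol; computed: 12.6 kcal/mol; the gap, 0.2 kcal/mol, lies inside the margin.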